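The forecaster could see the drawn structures and which bonds change, and it could see no number from the calculation. The step on its page is `C[c:3]1[n:11][cH:1][cH:9][n:2][n:7]1.CC(C)C[CH:4]=[CH2:8]>>CC(C)C[C@@H:4]1[C@:3]2(C)[N:11]=[CH:1][C@@H:9]([N:2]=[N:7]2)[CH2:8]1`. As drawn, from left to right, this step is a Diels-Alder reaction of an azine with an alkene. Partner A is `C[c:3]1[n:11][cH:1][cH:9][n:2][n:7]1`, which bears C1, N2, C3, N7, C9 and N11, and partner B is `[CH2:8]=[CH:4]CC(C)C`, which bears C4 and C8.

Start with the drawing. The ring of partner A has six atoms, three of them nitrogen. C3 carries a methyl group and sits between N7 and N11, while C1 and C9 each carry hydrogen. C3 and C9 lie across the ring from each other. In partner B, C8 is the terminal carbon of the alkene and C4 carries the branched alkyl chain. C3-C4 and C9-C8 are the two bonds that form, and they bridge the ring with the two alkene carbons. In the drawn product, N7-N2 rises to a double bond, N11-C1 rises to a double bond, and C4-C8 drops to a single bond.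

The forecaster reasoned that three nitrogens pull density out of the ring carbons. It expected the low-lying empty orbital of the ring to pair with the filled orbital of the alkene. The forecaster thought that an alkene with only an alkyl branch would pair with that orbital only modestly. It expected the barrier to stand above what an activated partner would give. The bonding gained at the transition state should pay for only part of the cost of distorting both partners and giving up the ring's stabilisation.

For the two contacts, the forecaster expected C9-C8 to be the short one, with C9 bearing only hydrogen and C8 unsubstituted. It expected C3-C4 to be the longer one, with the methyl group on C3 meeting the branched chain on C4. The forecaster pictured both bonds as partly formed and both partners as still recognisable. It expected a central transition state.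

Now to the optimised saddle point, which has a single imaginary frequency of 493i cm-1. The contact at the methyl end comes out as a C3-C4 distance of 2.21 Å at the transition state. The forecast of 2.48 Å for C3-C4 was 0.27 Å too long. At the other end of the new bridge the structure has a C9-C8 distance of 2.06 Å. The forecast of 2.15 Å for C9-C8 was 0.09 Å too long, which counts as a hit. For scale, the finished bonds have a C3-C4 distance of 1.58 Å at the product end of the path and a C9-C8 distance of 1.56 Å.

The next yardstick needs a definition: the charges are IAO charges and the bond orders are of Wiberg's kind, in the IAO basis, at B3LYP-D3(BJ)/def2-SVP. The saddle point has a C3-C4 bond order of 0.36 at the transition state and a C9-C8 bond order of 0.45. Put against the finished bonds, C3-C4 has made 39% of its change in bond order, and C9-C8 has made 47% of its change in bond order. Inside the ring there are an N7-N2 bond order of 1.65 and an N11-C1 bond order of 1.62. The same structure shows a synchronicity of 0.91 at the transition state. The blind forecast that the transition state would be central holds: this is a central transition state. The path has a single stage.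

The frontier orbitals come next: the gap from the HOMO of partner B to the LUMO of partner A at B3LYP-D3(BJ)/def2-SVP, 4.9 eV, is smaller than the gap from the HOMO of partner A to the LUMO of partner B at B3LYP-D3(BJ)/def2-SVP, 6.7 eV. At the saddle point, partner B has given up 0.10 e of charge at the transition state, and partner A has taken up 0.10 e of charge at the transition state.

That leaves the energies. What follows is electronic energy at ωB97M-V/def2-TZVP on geometries from B3LYP-D3(BJ)/def2-SVP in the gas phase wherever nothing else is named, with each barrier counted from the separated molecules. The step as drawn comes with a -18.2 kcal/mol reaction energy in electronic energy between the separate, relaxed molecules of the two sides at ωB97M-V/def2-TZVP//B3LYP-D3(BJ)/def2-SVP in the gas phase. Bending the partners into shape costs energy, and the electronic distortion energy of partner B at B3LYP-D3(BJ)/def2-SVP in the gas phase, 12.5 kcal/mol, is smaller than that of partner A, 24.1 kcal/mol. The 24.1 kcal/mol of electronic energy to distort partner A, the 12.5 kcal/mol of electronic energy to distort partner B and the electronic interaction energy of -19.8 kcal/mol between them add up to the barrier of 16.8 kcal/mol in electronic energy above the separated molecules at B3LYP-D3(BJ)/def2-SVP in the gas phase. The final figure for the climb is a barrier of 20.3 kcal/mol in electronic energy above the separated molecules at ωB97M-V/def2-TZVP//B3LYP-D3(BJ)/def2-SVP in the gas phase. The blind forecast of 26.0 kcal/mol for the barrier in electronic energy above the separated molecules at ωB97M-V/def2-TZVP//B3LYP-D3(BJ)/def2-SVP in the gas phase was 5.7 kcal/mol too high.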